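The bonds at stake in `CC(C)C[C:1]#[C:4][C:5](C)(C)[O:2][S:7]C>>CC(C)C[C:1]([S@:7](C)=[O:2])=[C:4]=[C:5](C)C` are C1-S7, which forms, and C5-O2, which breaks. In the reactant, O2 links S7 to C5, and C5 carries two methyl groups beside the alkyne carbon C4. S7 has to reach C1, the other end of the triple bond, while O2 remains bonded to S7. In the product, O2-S7 and C4-C5 are drawn as double bonds, and C1-C4 is drawn as a double bond too, so C1, C4 and C5 make up an allene. The step drawn here, read from left to right, is a [2,3]-sigmatropic rearrangement of a propargylic sulfenate to an allenyl sulfoxide.

What has to be known before a barrier can be quoted? Its level. The saddle point, where the reacting atoms form a ring of five atoms, and the minima on both sides were optimised at B3LYP-D3(BJ)/def2-SVP in the gas phase; every other level here is a single point on those geometries. How high is the barrier at the geometry's own level? How far does the number differ at the others? On which side of the reactant does the product lie at each?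

Unless something else is named, barriers are counted from the reactant at its lowest located minimum and given in electronic energy, in the gas phase, at B3LYP-D3(BJ)/def2-SVP. The calculation arrives at a barrier that comes to 20.2 kcal/mol above the reactant at its lowest located minimum, in electronic energy at B3LYP-D3(BJ)/def2-SVP in the gas phase. With the basis set changed, the same structures bring a barrier that comes to 14.3 kcal/mol above the reactant at its lowest located minimum, in electronic energy at B3LYP-D3(BJ)/def2-TZVP//B3LYP-D3(BJ)/def2-SVP in the gas phase. A second functional on that basis set brings a barrier that comes to 16.2 kcal/mol above the reactant at its lowest located minimum, in electronic energy at PBE0-D3(BJ)/def2-TZVP//B3LYP-D3(BJ)/def2-SVP in the gas phase. Back on the basis set of the geometry, a third functional brings a barrier that comes to 27.4 kcal/mol above the reactant at its lowest located minimum, in electronic energy at ωB97X-D/def2-SVP//B3LYP-D3(BJ)/def2-SVP in the gas phase.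

Now the product, in the same order of levels. The geometry's own level returns a reaction energy that comes to 7.1 kcal/mol between the reactant and the product, each at its lowest located minimum, in electronic energy at B3LYP-D3(BJ)/def2-SVP in the gas phase. The changed basis set returns a reaction energy that comes to -4.5 kcal/mol between the reactant and the product, each at its lowest located minimum, in electronic energy at B3LYP-D3(BJ)/def2-TZVP//B3LYP-D3(BJ)/def2-SVP in the gas phase. The second functional returns a reaction energy that comes to -5.4 kcal/mol between the reactant and the product, each at its lowest located minimum, in electronic energy at PBE0-D3(BJ)/def2-TZVP//B3LYP-D3(BJ)/def2-SVP in the gas phase. The third returns a reaction energy that comes to 9.4 kcal/mol between the reactant and the product, each at its lowest located minimum, in electronic energy at ωB97X-D/def2-SVP//B3LYP-D3(BJ)/def2-SVP in the gas phase.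

How large is each shift of the barrier, then, measured from the geometry's own level? Take the change of basis set: in electronic energy in the gas phase, the change from B3LYP-D3(BJ)/def2-SVP to B3LYP-D3(BJ)/def2-TZVP//B3LYP-D3(BJ)/def2-SVP lowers the barrier, counted from the reactant at its lowest located minimum, by 5.9 kcal/mol. Next comes the second functional: in electronic energy in the gas phase, the change from B3LYP-D3(BJ)/def2-SVP to PBE0-D3(BJ)/def2-TZVP//B3LYP-D3(BJ)/def2-SVP lowers the barrier, counted from the reactant at its lowest located minimum, by 4.0 kcal/mol. That leaves the third functional: in electronic energy in the gas phase, the change from B3LYP-D3(BJ)/def2-SVP to ωB97X-D/def2-SVP//B3LYP-D3(BJ)/def2-SVP raises the barrier, counted from the reactant at its lowest located minimum, by 7.2 kcal/mol.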